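`[H]/N=C(/N=[CH:7]/C)OC.[O:8]=[CH2:5]`

Two bonds have to be made in this reaction, C5-H7 and C7-O8, and one has to be given up: C7-H7 breaks. The two reactants are `[H]/N=C(/N=[CH:7]/C)OC` and formaldehyde, `[O:8]=[CH2:5]`. In the first of them C7 is an imine carbon that carries a methyl group, the hydrogen H7 and a double bond to nitrogen; that nitrogen is attached in turn to a carbon bearing a methoxy group and a second imine nitrogen. In the second, C5 and O8 are the two ends of the carbonyl group. The product is `[H]/N=C(/N=[C:7](/C)[O:8][CH3:5])OC`. Here O8 is bound to C7, the former H7 stands on C5, and C5 has become the carbon of a methyl group, so that C7 now carries a methoxy group where it carried a hydrogen. The bond C5-O8 drops to a single bond. The whole change reads `[H]/N=C(/N=[CH:7]/C)OC.[O:8]=[CH2:5]>>[H]/N=C(/N=[C:7](/C)[O:8][CH3:5])OC`.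

The four reacting atoms, C5, H7, C7 and O8, form a ring of four atoms at the transition state. The drawn structures leave several things open. Does the exchange pass through an intermediate? Where on the path does the transition state lie? How do the breaking of the bond to hydrogen and the making of the bond to oxygen at C7 stand relative to each other there? And how high is the barrier?

Two conventions are needed for what comes next. For the energies, unless something else is named, an energy here is an electronic energy at B3LYP-D3(BJ)/def2-SVP in the gas phase, and a barrier is counted from the complex of the two partners. For the bonds, by bond order is meant the Wiberg bond order in the IAO basis.

On the matter of an intermediate, the path runs in one stage. The path can thus be read as a single passage from the complex to the product, and the quantities to look at are the distance of H7 from each of its two carbons and the distance between C7 and O8. On the reactant side of the saddle point, at 24% of the stretch of the path in which the bonds change the electronic energy at B3LYP-D3(BJ)/def2-SVP in the gas phase is 52.5 kcal/mol above the complex of the two partners, with C5-H7 at 1.64 Å (bond order 0.13), C7-O8 at 1.99 Å (0.18), C7-H7 at 1.16 Å (0.74).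

The next thing to locate is the saddle point itself. In the calculation the transition state lies at 41% of the stretch of the path in which the bonds change, and judged by how far the bond changes have come, the transition state is central. For the two bonds at C7, C7-H7 is further along than C7-O8 at the transition state. The progress of each bond is marked separately: C7-H7 is half changed at 38% of the stretch of the path in which the bonds change, C5-H7 is half changed at 41% of that stretch, and C7-O8 is half changed at 53% of that stretch.

The height of this saddle point comes out as a 65.5 kcal/mol barrier in electronic energy above the complex of the two partners at B3LYP-D3(BJ)/def2-SVP in the gas phase. A single-point energy on the same geometries yields a 69.8 kcal/mol barrier in electronic energy above the complex of the two partners at ωB97M-V/def2-TZVP//B3LYP-D3(BJ)/def2-SVP in the gas phase.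

What remains is the product end, where the points of interest are the position of the former H7 on C5 and the length of the link from C7 to O8: at 97% of the stretch of the path in which the bonds change the electronic energy at B3LYP-D3(BJ)/def2-SVP in the gas phase is 7.9 kcal/mol above the complex of the two partners, with C5-H7 at 1.11 Å (bond order 0.94), C7-O8 at 1.47 Å (0.91), C7-H7 at 2.11 Å (0.01).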